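Notes for later. `C1[C@@H]2C[C@@H:3]2[CH2:6][O:7]1>>C(C1C[CH2:3]1)[O+:7]=[CH-:6]` is the first reaction and `[H]/N=[C:11]1\NC(=O)[CH:5]=[C:4]1O>>[H]/N=[C:11]1\NC(=O)[CH:5]1/[C-:4]=[O+]/[H]` is the second reaction. They share no molecule. Each gets read on its own, then both side by side.

The first reaction. What goes in is `C1[C@@H]2C[C@@H:3]2[CH2:6][O:7]1`, a bicyclic ether made of carbon, hydrogen and one oxygen. A five-membered ring holding the oxygen is fused to a three-membered carbon ring, and the two rings share one carbon-carbon bond. O7 sits between two methylene groups; C6 is one of them, and it carries H6. C6 is also bonded to C3, one of the two carbons at the ring fusion. Counting hydrogens off the drawing: three methylene groups and two methine carbons, eight bonds to hydrogen, all of them to carbon. Now the changes. C6-H6 breaks and C3-H6 forms: H6 goes from a carbon to the neighbouring carbon. C6-C3 breaks in the same step, and the ring that holds the oxygen opens. O7-C6 rises to a double bond in the drawing. Two bonds break and one forms. What comes out is `C(C1C[CH2:3]1)[O+:7]=[CH-:6]`. The three-membered ring is kept and the five-membered ring is gone. C3 is now a methylene group. The other fusion carbon carries a methylene group that leads to O7, and O7 ends in C6, which holds one hydrogen. New at the end are the formal charges: plus on O7, minus on C6. At the saddle point three of the four named atoms form a ring, and one changing bond lies outside it.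

All barriers here stand at ωB97M-V/def2-TZVP on geometries from B3LYP-D3(BJ)/def2-SVP in the gas phase; each barrier is counted from the minimum at the reactant end of the path. Zero-point and thermal terms come from a frequency calculation at B3LYP-D3(BJ)/def2-SVP, at 298.15 K. The first reaction's barrier in kcal/mol: electronic energy 86.2; with zero-point energy 81.9; enthalpy 81.9; free energy (harmonic, 1 atm) 81.8; free energy (low modes after Grimme, 1 M) 81.8.

The second reaction. What goes in is `[H]/N=[C:11]1\NC(=O)[CH:5]=[C:4]1O`. The ring is five-membered again, built from four carbons and one nitrogen. Going round: C11 bears an exocyclic imine group with its own hydrogen; then the ring nitrogen with one hydrogen; then a carbonyl carbon (a ring amide, a lactam); then C5 with one hydrogen; then C4 with a hydroxyl group, and C4 is bonded back to C11. C4 and C5 are joined by a double bond. Four bonds to hydrogen: two on nitrogen, one on oxygen, one on carbon. The changes: C11-C5 forms and C4-C11 breaks, which means C11 lets go of C4 and takes C5. C4-C5 drops to a single bond. One bond forms, one breaks, and every atom on the list is a carbon. What comes out is `[H]/N=[C:11]1\NC(=O)[CH:5]1/[C-:4]=[O+]/[H]`. The ring now has four members, three carbons and the nitrogen. C4 stands outside it, attached to C5 and still carrying its oxygen. The carbon-oxygen bond at C4 is drawn double in the product, with plus on the oxygen and minus on C4. The four bonds to hydrogen are where they were. At the saddle point C11, C5 and C4 form a ring of three atoms.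

The second reaction's barrier in kcal/mol: electronic energy 88.4; with zero-point energy 85.7; enthalpy 85.8; free energy (harmonic, 1 atm) 85.6; free energy (low modes after Grimme, 1 M) 85.5. Moving the standard state from 1 atm to 1 M leaves both free-energy barriers as they are: in each reaction one species goes in and one saddle point comes out. The low modes' treatment after Grimme moves the first reaction's barrier by about 0.0 and the second's by about 0.0 kcal/mol in the last step, apart from the standard state.

Side by side, off the drawings. Alike: each starts from a five-membered ring with one heteroatom in it, each cuts one carbon-carbon bond of that ring, and each ends with a carbon drawn with a minus charge, doubly bonded to an oxygen drawn with a plus charge. Different: the ether has single bonds throughout and no nitrogen, while the lactam bears an imine, a carbonyl group, an alkene and a hydroxyl group. In the ether the five-membered ring opens and the three-membered ring stays; in the lactam the five-membered ring contracts to four members. The charged oxygen of the ether product has two carbon neighbours; that of the lactam product has one carbon and one hydrogen.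

Reading the changing bonds off the two drawings, one or more of the bonds that form or break in the first reaction end at a hydrogen atom, in the second reaction none does; both start from one molecule and end as one. For the ether ring opening and the lactam ring contraction, zero-point energy shifts the first reaction's barrier by -4.3 and the second reaction's by -2.7 kcal/mol; 1.6 kcal/mol lies between the two steps, and the lower one is the first reaction's. Bonds to hydrogen are already counted off both drawings, and the calculation finds that the first reaction has eight modes above 2,500 cm-1 in the reactant and seven at the saddle point; the second has four and four; in both the first count equals the number of bonds to hydrogen atoms. C6-H6 is the bond to hydrogen that breaks in the ether, and by the computed split the modes above 2,500 cm-1 move the first reaction's barrier by -4.4 and the second's by -0.1 kcal/mol: the first reaction's part is the lower by 4.3 kcal/mol; all other modes together move the first's by +0.1 and the second's by -2.6 kcal/mol. Here, as in 79 of 100 pairs of this kind, the reaction with a hydrogen among the atoms whose bonds form or break has the lower zero-point step. The modes above 2,500 cm-1 are the stretches of the bonds to hydrogen; in the first reaction the hydrogen whose bond breaks has no such stretch at the saddle point, and that stretch's zero-point energy comes off the barrier. Next, each reaction beside its own kin: the first reaction's zero-point step, -4.3 kcal/mol, lies between the first and the last tenth of the 830 reactions from one molecule, where a hydrogen goes from carbon to carbon: median -3.7, first and last tenth -5.2 and -2.7 kcal/mol. Turning to the lactam, among the 665 reactions from one molecule with no hydrogen among the atoms whose bonds form or break, whose changing bonds close a ring of three, the zero-point step has a median of -1.8 and its first and last tenth at -2.6 and -1.0 kcal/mol: the second reaction's, -2.7 kcal/mol, lies below the first. Ether ring opening against lactam ring contraction, end to end: in electronic energy the second reaction's barrier is the higher by 2.2 kcal/mol, in free energy (low modes after Grimme, 1 M) by 3.7 kcal/mol: the gap has grown by 1.5 kcal/mol.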